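Read the groups on the reacting atoms straight off the drawing: `Clc1ccc(/[CH:4]=[CH:8]/[CH2:5][B:6]2OCCO2)cc1>>Clc1ccc([C@H:4]([CH:8]=[CH2:5])[B:6]2OCCO2)cc1`. What sits on C4? A benzene ring with a chlorine para to the chain, plus one hydrogen, and C4 is doubly bonded to C8. C8 carries one hydrogen of its own and is singly bonded to C5, a methylene carbon. C5 holds B6, so boron stands at the far end of a three-carbon chain from the benzene ring. And what else is on boron? Two oxygens, linked to each other by a two-carbon bridge. The ring that they close has five members.

Now look across the arrow. What has changed on the right? B6 stands on C4, so C4 bears the benzene ring, its hydrogen, boron and C8, and it is drawn with a defined configuration. C8 and C5 make up a vinyl group at the end of the chain. Count the hydrogens: C4 has one on both sides, C8 has one on both sides, C5 has two on both sides, so no hydrogen changes place. The chlorine, the benzene ring and the five-membered ring also come through as drawn. Reactant and product are therefore isomers, and you can write the whole change with four bonds. The B6-C4 bond forms and the B6-C5 bond breaks. C5-C8 rises to a double bond, and C8-C4 drops to a single bond.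

So boron crosses from one end of the chain to the other. What does that crossing cost?

No structure was relaxed in a solvent: each number there rests on single points at the gas-phase geometries and is set against the gas phase; energies are electronic, at B3LYP-D3(BJ)/def2-SVP, the barrier counted from the minimum at the reactant end of the path; 0.5 kcal/mol or less counts as about the same. For this migration of boron from C5 to C4, the calculation finds a barrier of 42.0 kcal/mol in the gas phase. With the conductor-like model, acetonitrile raises the barrier by 0.1 kcal/mol; toluene raises it by 0.1 kcal/mol: both count as about the same as in the gas phase. With SMD, acetonitrile raises the barrier by 0.6 kcal/mol; toluene raises it by 0.6 kcal/mol. For each solvent the two continuum models, the conductor-like one and SMD, give barriers within 0.5 kcal/mol of each other. The charges are IAO charges. As drawn, the labelled atoms are the chain carbons C4, C8 and C5 and the boron B6, and the bonds that change at them are B6-C4, which forms, B6-C5, which breaks, C5-C8, which rises to a double bond, and C8-C4, which drops to a single bond. Signs aside, the labelled atoms bear about as much charge at the transition state as at the reactant end of the path. In every 100 steps computed alike whose labelled atoms bear about as much charge, signs aside, at the transition state, acetonitrile in the conductor-like model lowers the barrier in 46, raises it in 18 and leaves it about the same in 36: this step belongs to the 36 with about the same barrier; in SMD acetonitrile raises this step's barrier.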